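`c1ccccc1C[C@@:3]([C:2]([N:6]([CH3:4])[CH2:7]COC)=[O:5])([CH3:1])c1ccnc2c(cnn21)-c1ccc(C(F)(F)F)cc1`

Every bond survives this step: the acyl carbon C2 stays bonded to O5, to N6 and to the fully substituted centre C3, and C3 keeps its methyl C1, its benzyl group and its fused heteroaryl ring system, which carries a phenyl ring with a trifluoromethyl group. Start and end share one drawing: `c1ccccc1C[C@@:3]([C:2]([N:6]([CH3:4])[CH2:7]COC)=[O:5])([CH3:1])c1ccnc2c(cnn21)-c1ccc(C(F)(F)F)cc1`. The moving part is C2-N6, and N6 carries the methyl C4 and the methoxyethyl arm that begins at C7. The motion is a rotation around the carbon-nitrogen bond of a tertiary amide. In the form it leaves C7 stands on the side of O5, and in the form it reaches C4 does. The energies and coordinates were produced by a neural network potential, OrbMol v2. A blind forecast came ahead of the calculation; it had the drawing, the type of step and a note on the start, and no number.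

The forecaster took C2-N6 for a partial double bond and reasoned that the rotation had to break the overlap between the nitrogen lone pair and the carbonyl. It began from the barrier of a plain tertiary amide in the gas phase. It then judged that the crowded centre C3 strained the planar start, since whichever group on N6 lay opposite O5 pressed against C3, and that at the saddle N6 pyramidalised and its groups swung away, releasing much of that strain and lowering the barrier. The electron-poor heteroaryl ring, pulling on the carbonyl, seemed to give a little back through stronger nitrogen donation. For the end form the forecaster placed C7 and its chain against C3, a more crowded arrangement than the small methyl C4 there at the start, yet it judged the penalty modest, as the chain could fold away and its ether oxygen could find weak contacts with aromatic hydrogens. At the saddle it expected the axis to stretch as double-bond character was lost, with crowding adding a little.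

The scale is gas-phase electronic energy, from the starting form. The calculation returns a 17.9 kcal/mol barrier and a barrier of 10.9 kcal/mol for the way back. The path started from one initial conformer. Counted from the start, the final form is 7.0 kcal/mol higher. On the barrier the forecaster said 13.5 kcal/mol, which is 4.4 kcal/mol too low. The guess for the end minus the start, 0.9 kcal/mol, proved 6.1 kcal/mol too low.

The geometry follows the same three points. C2-N6 moves from 1.37 Å through 1.43 Å at the saddle to 1.37 Å. The forecast of 1.44 Å for the axis at the saddle point turned out 0.01 Å too long. The angle sum at N6 reads about 335° at the transition state, against 359° in the form it leaves and 356° in the form it reaches. C2-O5 runs from 1.22 Å in the form it leaves to 1.20 Å at the saddle and to 1.22 Å in the form it reaches. Two torsions track the groups on N6 across the step. The torsion angle O5-C2-N6-C7 is about 10° in the form it leaves, 46° in the transition state and about -160° in the form it reaches. In the form it leaves the dihedral angle O5-C2-N6-C4 is about 180°, at the saddle point -79°, in the form it reaches about 0°. At the transition state both groups on N6 lean toward O5, one on each face of the carbonyl plane. C2-C3 turns as well on the way: the torsion N6-C2-C3-C1 passes from about 65° through -52° at the saddle to about -120°. C2-C3 moves from 1.55 Å through 1.54 Å at the transition state to 1.56 Å. One caution concerns the origin of all these figures. OrbMol v2 imitates ωB97M-V in def2-TZVPD. Another concerns the path itself. Only one of the two ways over the top was computed.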